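How far along its path does the saddle point of this step lie, and where does that stand among steps of its own kind?

Good question, so let us take it slowly. Begin at the reactant end of the path, before any bond has started to change. The whole step is drawn as `C[N:7]([CH:6]=[O:2])[Si:9](C)(C)C>>C/[N:7]=[CH:6]/[O:2][Si:9](C)(C)C`. As drawn, from left to right, this step is a 1,3-shift of a silyl group from nitrogen to oxygen.

Read the left side atom by atom. The reactant is a formamide with no hydrogen on its nitrogen. N7 carries three groups: a methyl group, the formyl carbon C6 and the silicon Si9. C6 bears one hydrogen, is joined to O2 by a double bond and is joined to N7 by a single bond. Si9 bears three methyl groups, which makes it a trimethylsilyl group, and its fourth bond goes to N7. O2 has one neighbour on this side, and that neighbour is C6.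

Now read the right side the same way. The product is a silyl formimidate. N7 bears its methyl group and is joined to C6 by a double bond. C6 bears the same hydrogen and is joined to O2 by a single bond. O2 now has two neighbours, C6 and Si9. Si9 bears its three methyl groups, and its fourth bond goes to O2.

Set the two sides next to each other and the changes can be named. Si9-O2 is the new bond that forms. Si9-N7 is the bond that breaks. N7-C6 rises to a double bond. C6-O2 drops to a single bond. That makes four reacting atoms: Si9, N7, C6 and O2. The bonds from C6 to the hydrogen, from N7 to its methyl group and from Si9 to its three methyl groups appear on both sides of the arrow.

C6 stands between N7 and O2 on both sides of the arrow, so the silicon moves between two atoms that share one neighbour. No atom enters or leaves, and the reactant and the product are isomers. Neither structure is drawn with a formal charge. The two bonds to watch along the path are Si9-N7 and Si9-O2.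

How far a bond has come means the share that it has made of its change in Wiberg bond order between the path's two ends; energies are electronic, at B3LYP-D3(BJ)/def2-SVP, in the gas phase, counted from the minimum at the reactant end of the path. The barrier comes to 21.4 kcal/mol, the reaction energy to +4.0 kcal/mol. The saddle point in numbers: Si9-O2 2.01 Å (bond order 0.40) and Si9-N7 2.07 Å (bond order 0.44). 50%: so far, on the mean, the two forming and breaking bonds have come at the saddle point; over 90 steps of the class, computed alike, the median is 50%, and the middle eight tenths run from 47% to 55%: this step lies inside that span. Cut in two at their median reaction energy, +4.7 kcal/mol, these steps part so: the less uphill half has its saddle points at a median of 49%, the other half at 52%: in this class the bonds have come less far at the saddle points of the less uphill steps; this step is of the less uphill half. Its class beside two others computed alike, in the order of their median reaction energies; each gives that median and the median of how far the bonds have come at the saddle points: an addition of a singlet carbene to an alkyne (a cyclopropene forms), 112 steps: -65.7 kcal/mol, 25%; a 1,3-shift of boron from carbon to oxygen in an alpha-boryl ketone, 59 steps: -13.4 kcal/mol, 52%; this step's class, 90 steps: +4.7 kcal/mol, 50%. A next step of this step's class has 5 points to allow for around the class's median: eight of ten or more of its steps keep within that; less far the less uphill that next step is.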